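`C[N:3]=[N+:7]=[N-:1].C[C:5]#[C:9]c1ccccc1Cl`

Two bonds have to be made in this step, N3-C5 and N1-C9, and the drawn structures call for no bond to be broken. The reaction as drawn is `C[N:3]=[N+:7]=[N-:1].C[C:5]#[C:9]c1ccccc1Cl>>C[n:3]1[n:7][n:1][c:9](-c2ccccc2Cl)[c:5]1C`. The step drawn here, read from left to right, is a 1,3-dipolar cycloaddition of an azide to an alkyne.

In the azide `C[N:3]=[N+:7]=[N-:1]` the methyl group stands on N3, the central N7 carries the formal positive charge and the terminal N1 the formal negative charge. N3-N7 and N7-N1 are both drawn as double bonds. In the alkyne `C[C:5]#[C:9]c1ccccc1Cl` C5 carries a methyl group and C9 the chlorophenyl group, and C5-C9 is drawn as a triple bond. Each end of the azide chain has to meet one end of the triple bond: N3 goes to C5 and N1 goes to C9. N7 takes part in neither new bond. The product `C[n:3]1[n:7][n:1][c:9](-c2ccccc2Cl)[c:5]1C` has a ring of five atoms, running N3, N7, N1, C9, C5 and back to N3. Its two methyl groups stand on the neighbouring atoms N3 and C5, and the chlorophenyl group stands on C9, next to N1. In that ring, N3-N7, N7-N1 and C5-C9 are all ring bonds.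

Which atoms must meet is plain from the labels; the energy of that meeting belongs to the calculation. The level here is B3LYP-D3(BJ)/def2-SVP in the gas phase and the kind of energy electronic energy, save where another is named; a barrier is measured from the complex of the two partners. By bond order is meant the Wiberg bond order in the IAO basis, by charge the IAO charge.

The atoms to watch are N3 and C5 on one side, N1 and C9 on the other. In the calculation, the point at 24% of the stretch of the path in which the bonds change has an electronic energy at B3LYP-D3(BJ)/def2-SVP in the gas phase of 23.3 kcal/mol above the complex of the two partners, with 2.20 Å for N3-C5 (bond order 0.23), 2.31 Å for N1-C9 (0.20).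

How high is the barrier of this step? The computed climb comes to a 23.8 kcal/mol barrier at B3LYP-D3(BJ)/def2-SVP in the gas phase, in electronic energy, above the complex of the two partners. Beside it stands a 26.3 kcal/mol barrier at ωB97M-V/def2-TZVP//B3LYP-D3(BJ)/def2-SVP in the gas phase, in electronic energy, above the complex of the two partners.

Where on the path does the transition state lie? The transition state comes at 30% of the stretch of the path in which the bonds change. And how far have the bond changes come there? Judged by how far the bond changes have come at the transition state, 22% on average (under 40% early, over 60% late), the transition state is early; the per cent of the stretch says where it lies on the way, which is another measure. The path has a single stage.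

Beyond the barrier, the atoms to look at are again N3 and C5, N1 and C9. In the computed path, the point at 97% of the stretch of the path in which the bonds change has an electronic energy at B3LYP-D3(BJ)/def2-SVP in the gas phase of 43.7 kcal/mol below the complex of the two partners, with 1.44 Å for N3-C5 (bond order 1.17), 1.45 Å for N1-C9 (1.21). From the point at 97% of that stretch the energy has 21.8 kcal/mol yet to fall to the minimum at the product end of the path. The calculation gives a -65.5 kcal/mol reaction energy at B3LYP-D3(BJ)/def2-SVP in the gas phase, in electronic energy, between the minima at the two ends of the path.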